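`CC(C)[C:2]#[N+:9][O-:4].CS[C:8]#[C:6]C>>CS[c:8]1[c:2](C(C)C)[n:9][o:4][c:6]1C`

`CC(C)[C:2]#[N+:9][O-:4].CC[C:8]#[C:6]C>>CC[c:8]1[c:2](C(C)C)[n:9][o:4][c:6]1C`

The pair shown is made of two reactions of a single class: each time, from left to right as drawn, a 1,3-dipolar cycloaddition of a nitrile oxide to an alkyne.

Same in both: the left-hand side is two molecules, the nitrile oxide and an alkyne. In the nitrile oxide an isopropyl group stands on C2, C2 is triple-bonded to N9, and N9 is bonded to O4, with a formal plus charge on N9 and a formal minus charge on O4. The alkyne has its triple bond between C8 and C6, and C6 bears a methyl group. The right-hand side is one molecule, built on a five-membered ring that runs C2, N9, O4, C6, C8 and back to C2; it carries no formal charges. Two bonds are new on that side: C2-C8 forms between the nitrile oxide's carbon and one alkyne carbon, and O4-C6 forms between its oxygen and the other. No bond between labelled atoms is gone altogether, though C2-N9 drops to a double bond and C8-C6 drops to a double bond. The one changed group is the substituent on C8: a methylthio group, joined through sulfur, in the methylthio member, and an ethyl group, joined through its methylene carbon, in the ethyl member. On each side it sits directly on C8, an atom whose bonds change: at one end of the triple bond on the left-hand side, and on the ring carbon between C2 and C6 on the right-hand side.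

What is compared throughout is the electronic reaction energy in the gas phase; a reaction energy is, for both members, the difference between the separate, relaxed molecules of the two sides, left-hand side subtracted from right-hand side; lower means more negative or less positive, and a lower member is named only where the two differ by more than 1.0 kcal/mol; at neither level is a structure relaxed again: reactants and products stand as optimised at B3LYP-D3(BJ)/def2-SVP.

The methylthio member has a reaction energy of -81.9 kcal/mol at B3LYP-D3(BJ)/def2-SVP, the ethyl member one of -79.6 kcal/mol, so that the methylthio member lies 2.3 kcal/mol lower.

At ωB97M-V/def2-TZVP, -84.9 kcal/mol is computed as the reaction energy of the methylthio member, -82.6 kcal/mol as that of the ethyl member: the methylthio member is lower in reaction energy by 2.3 kcal/mol.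

Run the ethyl member's reaction forwards and the methylthio member's backwards, on paper: the energy of that exchange is the ethyl member's reaction energy less the methylthio member's.

Between B3LYP-D3(BJ)/def2-SVP and ωB97M-V/def2-TZVP the shifts in reaction energy are -3.0 kcal/mol for the methylthio member, -3.0 kcal/mol for the ethyl member; the difference is +2.3 kcal/mol both times: unchanged to the tenth.

For this class the count runs over 245 pairs, which draw on 172 reactions: a pair's difference changes by a median of 0.5 kcal/mol, against 3.2 kcal/mol for a reaction energy alone, both as sizes; in eight pairs out of ten the change is 1.1 kcal/mol or less; 156 pairs can be ranked at B3LYP-D3(BJ)/def2-SVP, and at ωB97M-V/def2-TZVP the ranking is unchanged in 135, reversed in none and lost, as too close, in 21; this pair was itself counted for the class.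

For one more pair from the class, no correction is applied: the difference at B3LYP-D3(BJ)/def2-SVP is taken over at ωB97M-V/def2-TZVP, and eight times out of ten that misses by 1.1 kcal/mol or less; of the 156 ranked pairs the ranking survives in 135; one reaction energy alone shifts by 3.2 kcal/mol in the median, at least double the 0.5 kcal/mol of a difference; the 1.1 kcal/mol reflects how the differences scatter, not how accurate either level is.

The rule holds exactly here: the difference is the same to the tenth at both settings; the methylthio member stays the lower member, at B3LYP-D3(BJ)/def2-SVP and at ωB97M-V/def2-TZVP.

How often such an estimate holds was counted on some computed cases of the class; for further cases it may hold less often.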